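Look at what sits on the reacting atoms before you think about anything else. The azide `COC(=O)C[N:6]=[N+:9]=[N-:3]` is a chain of three nitrogens. N6 carries a methylene group, and that methylene leads straight to the ester group. N9 stands in the middle with a formal positive charge, and N3 is the terminal atom, with a formal negative charge and no substituent. The alkene `CCC[CH:4]=[CH2:2]` has two carbons in its double bond: C4 carries the propyl group, and C2 is a methylene end.

What must happen? Each end of the azide has to bond to one end of the alkene, so a ring of five atoms closes, holding the three nitrogens and the two alkene carbons. What stays open is which end meets which. One path goes by the name substituted carbon at substituted nitrogen: `COC(=O)C[N:6]=[N+:9]=[N-:3].CCC[CH:4]=[CH2:2]>>CCC[C@@H:4]1[N:6](CC(=O)OC)[N:9]=[N:3][CH2:2]1`. Here N6-C4 forms and N3-C2 forms, giving `CCC[C@H]1CN=NN1CC(=O)OC`, with the propyl-bearing carbon right beside the nitrogen that carries the ester chain. The other path goes by the name substituted carbon at terminal nitrogen: `COC(=O)C[N:6]=[N+:9]=[N-:3].CCC[CH:4]=[CH2:2]>>CCC[C@H:4]1[N:3]=[N:9][N:6](CC(=O)OC)[CH2:2]1`. Here N6-C2 forms and N3-C4 forms, giving `CCC[C@@H:4]1[CH2:2][N:6](CC(=O)OC)[N:9]=[N:3]1`, with the propyl-bearing carbon beside N3.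

Which orientation would you pick from the structures alone? The blind forecaster thought that the ester group one carbon away from N6 would lower the empty orbital of the azide. The forecaster expected that the main interaction would run from the filled orbital of the alkene into that empty orbital. The forecaster pictured the large lobes of these orbitals on C2 and on N3, and it reasoned that these two atoms should bond. The forecaster argued that the rival path would mismatch the lobes at both forming bonds. The forecaster expected that the substituted carbon at substituted nitrogen path would have the lower barrier.

Now the energies: here the level is ωB97M-V/def2-TZVP//B3LYP-D3(BJ)/def2-SVP in the gas phase, energies are told in electronic energy and a barrier is measured from the separated molecules, save where something else is named. The blind forecast that the substituted carbon at substituted nitrogen path would have the lower barrier does not hold: the barrier in electronic energy above the separated molecules at ωB97M-V/def2-TZVP//B3LYP-D3(BJ)/def2-SVP in the gas phase on the substituted carbon at substituted nitrogen path, 18.6 kcal/mol, and that on the substituted carbon at terminal nitrogen path, 18.9 kcal/mol, are about the same.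

What do the two saddle points look like? On each path the reacting atoms form a ring of five atoms. How far apart do the forming partners still stand? Take N6 facing C4 to begin with: N3-C2 at the transition state of the substituted carbon at substituted nitrogen path, 2.13 Å, is shorter than N6-C4, 2.18 Å. Now swap the partners: N6-C2 at the transition state of the substituted carbon at terminal nitrogen path, 2.16 Å, and N3-C4, 2.17 Å, are about the same.

How far have the new bonds come at these points? For that question, bond orders are Wiberg bond orders in the IAO basis, at B3LYP-D3(BJ)/def2-SVP. In the calculation, the mean share of their change in bond order that the two forming bonds have made at the transition state of the substituted carbon at substituted nitrogen path, 35%, and that at the transition state of the substituted carbon at terminal nitrogen path, 34%, are about the same. The transition state is early in both paths. And how evenly do the two forming bonds keep pace with each other on each path? The synchronicity at the transition state of the substituted carbon at terminal nitrogen path, 0.98, is larger than that at the transition state of the substituted carbon at substituted nitrogen path, 0.92.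

With both saddle points in view, set the two barriers side by side once more. As a gap, the barrier in electronic energy above the separated molecules at ωB97M-V/def2-TZVP//B3LYP-D3(BJ)/def2-SVP in the gas phase of the substituted carbon at terminal nitrogen path and that of the substituted carbon at substituted nitrogen path lie 0.3 kcal/mol apart, which counts as about the same. The substituted carbon at substituted nitrogen path and the substituted carbon at terminal nitrogen path lie too close to name a winner.

What about the two products, each with its own arrangement of the ring? The reaction energy in electronic energy between the separate, relaxed molecules of the two sides at ωB97M-V/def2-TZVP//B3LYP-D3(BJ)/def2-SVP in the gas phase on the substituted carbon at substituted nitrogen path, -33.6 kcal/mol, and that on the substituted carbon at terminal nitrogen path, -33.9 kcal/mol, are about the same.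

And what do the barriers look like at the level behind the geometries? The barrier in electronic energy above the separated molecules at B3LYP-D3(BJ)/def2-SVP in the gas phase on the substituted carbon at substituted nitrogen path, 12.2 kcal/mol, and that on the substituted carbon at terminal nitrogen path, 12.6 kcal/mol, are about the same.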